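Today we start with the ring of six reacting atoms in which the bonds change, and you find it in the reaction as drawn: `CC(=O)O/[CH:7]=[CH:6]/[CH:8]=[CH2:2].C[C:3](C(=O)C(F)(F)F)=[CH2:4]>>CC(=O)O[C@@H:7]1[CH:6]=[CH:8][CH2:2][CH2:4][C@@:3]1(C)C(=O)C(F)(F)F`. Walk round that ring. C7, C6, C8 and C2 belong to `[CH2:2]=[CH:8]/[CH:6]=[CH:7]/OC(C)=O`, while C3 and C4 belong to `[CH2:4]=[C:3](C)C(=O)C(F)(F)F`. Two new bonds close it, C2-C4 and C7-C3. Inside the ring, C8-C6 rises to a double bond, and C2-C8, C6-C7 and C4-C3 each drop to a single bond. As drawn, from left to right, this step is a Diels-Alder reaction. The transition state is exo, with the ketone carbonyl group s-cis to the reacting C4-C3 double bond.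

Now, what do you mean when you say "the barrier" of this step? Which number do you quote? And how far does that number move with the kind of energy, with the method and with the medium? We need a starting point. Energies are given in electronic energy at ωB97M-V/def2-TZVP//B3LYP-D3(BJ)/def2-SVP in the gas phase and a barrier is counted from the separated molecules, unless something else is named. For this saddle point the calculation gives a 15.4 kcal/mol barrier in electronic energy above the separated molecules at ωB97M-V/def2-TZVP//B3LYP-D3(BJ)/def2-SVP in the gas phase.

Let us change the kind of energy, one move at a time. Bring in zero-point energy and you arrive at a 17.1 kcal/mol barrier in electronic energy with zero-point energy above the separated molecules at ωB97M-V/def2-TZVP//B3LYP-D3(BJ)/def2-SVP in the gas phase. Go on to enthalpy and you stand at a 16.4 kcal/mol barrier in enthalpy above the separated molecules at ωB97M-V/def2-TZVP//B3LYP-D3(BJ)/def2-SVP in the gas phase. What about free energy? The free energy of activation is the difference in free energy between the transition state and the reactants. Here the harmonic treatment yields a 31.4 kcal/mol barrier in free energy (harmonic, 1 atm) above the separated molecules at ωB97M-V/def2-TZVP//B3LYP-D3(BJ)/def2-SVP in the gas phase. Change the treatment of the low modes and you have a 32.0 kcal/mol barrier in free energy (low modes after Grimme, 1 atm) above the separated molecules at ωB97M-V/def2-TZVP//B3LYP-D3(BJ)/def2-SVP in the gas phase. Switch the standard state as well, and the harmonic treatment comes to a 29.5 kcal/mol barrier in free energy (harmonic, 1 M) above the separated molecules at ωB97M-V/def2-TZVP//B3LYP-D3(BJ)/def2-SVP in the gas phase. The treatment of the low modes after Grimme then comes to a 30.1 kcal/mol barrier in free energy (low modes after Grimme, 1 M) above the separated molecules at ωB97M-V/def2-TZVP//B3LYP-D3(BJ)/def2-SVP in the gas phase.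

Next, keep the structures and swap the method. One set of structures, the saddle point and the minima on both sides as optimised at B3LYP-D3(BJ)/def2-SVP, gives a barrier in electronic energy above the separated molecules in the gas phase of 5.9 kcal/mol at B3LYP-D3(BJ)/def2-SVP, 12.1 kcal/mol at B3LYP-D3(BJ)/def2-TZVP, 5.0 kcal/mol at PBE0-D3(BJ)/def2-SVP and 15.4 kcal/mol at ωB97M-V/def2-TZVP. What does each swap do to the barrier of the geometry's own method? For the first, with B3LYP-D3(BJ)/def2-SVP as the reference, B3LYP-D3(BJ)/def2-TZVP//B3LYP-D3(BJ)/def2-SVP gives a barrier, counted from the separated molecules, that is 6.2 kcal/mol higher, in electronic energy in the gas phase. For the second, with B3LYP-D3(BJ)/def2-SVP as the reference, PBE0-D3(BJ)/def2-SVP//B3LYP-D3(BJ)/def2-SVP moves the barrier, counted from the separated molecules, by no more than 0.9 kcal/mol, in electronic energy in the gas phase: the two values count as about the same.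

And the medium? The barrier, counted from the separated molecules, moves by 0.3 kcal/mol on the way from the gas phase into a conductor-like polarizable continuum model of acetonitrile, at B3LYP-D3(BJ)/def2-SVP, in electronic energy: the two values count as about the same. Stay with the same solvent. The barrier, counted from the separated molecules, moves by 0.8 kcal/mol on the way from the gas phase into the SMD (solvation model based on density) continuum model of acetonitrile, at B3LYP-D3(BJ)/def2-SVP, in electronic energy: the two values count as about the same. Turn to the other solvent. The barrier, counted from the separated molecules, moves by 0.0 kcal/mol on the way from the gas phase into a conductor-like polarizable continuum model of toluene, at B3LYP-D3(BJ)/def2-SVP, in electronic energy: the two values count as about the same. Stay with it once more. The barrier, counted from the separated molecules, moves by 0.1 kcal/mol on the way from the gas phase into the SMD (solvation model based on density) continuum model of toluene, at B3LYP-D3(BJ)/def2-SVP, in electronic energy: the two values count as about the same.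

Where does the step lead? The step ends with a reaction energy that comes to -32.6 kcal/mol in electronic energy between the minima at the two ends of the path at B3LYP-D3(BJ)/def2-SVP in the gas phase. You also have a reaction energy that comes to -37.8 kcal/mol in electronic energy between the minima at the two ends of the path at ωB97M-V/def2-TZVP//B3LYP-D3(BJ)/def2-SVP in the gas phase.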